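In `C[CH:4]=[C:3]=O.COC[CH:9]=[O:5]>>COC[C@H:9]1[C@H:4](C)[C:3](=O)[O:5]1`, a methyl group and one hydrogen sit on C4, and C4 is doubly bonded to C3, which carries no hydrogen and holds a second double bond to its own oxygen. This unit of two cumulated double bonds makes the first partner the ketene `C[CH:4]=[C:3]=O`. The second partner, the aldehyde `COC[CH:9]=[O:5]`, has its carbonyl group at C9 and O5. C9 bears one hydrogen and a methoxymethyl group, so a methylene carbon separates the ether oxygen from C9. Each partner thus offers one double bond to the new ring: C4-C3 from the ketene and C9-O5 from the aldehyde.

The product `COC[C@@H:9]1[O:5][C:3](=O)[C@H:4]1C` is a four-membered lactone. C3 and C4 in its ring come from the ketene, and C9 and O5 come from the aldehyde. C4-C9 forms, joining the carbon with the methyl group to the carbon with the methoxymethyl group. C3-O5 forms, joining the carbonyl carbon of the ketene to the aldehyde oxygen. C4-C3 drops to a single bond, and C9-O5 drops to a single bond, so both pairs of atoms stay connected and no bond breaks in the drawing. The double bond from C3 to its own oxygen stays and becomes the lactone carbonyl group. No hydrogen moves, and the methyl and methoxymethyl groups stay on their carbons as substituents of the ring. Neither partner has a stereocentre as drawn, whereas C4 and C9 each end up with four different neighbours, and the product is drawn with a defined configuration at both.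

How high is the barrier for this step?

Energies are electronic, at B3LYP-D3(BJ)/def2-SVP; the barrier is counted from the complex of the two partners; each number in a solvent rests on single points at the gas-phase geometries and is set against the gas phase; 0.5 kcal/mol or less counts as about the same. For the path from the two partners to the lactone, the calculation gives a barrier of 22.4 kcal/mol in the gas phase. Acetonitrile lowers the barrier by 1.0 kcal/mol in the conductor-like model and lowers it by 1.3 kcal/mol in SMD. Toluene lowers the barrier by 0.5 kcal/mol in the conductor-like model and lowers it by 0.6 kcal/mol in SMD: the first counts as about the same as in the gas phase. Between the two solvents in the conductor-like model the barrier differs by 0.5 kcal/mol, which counts as about the same. Charges are IAO charges. The labelled atoms are the ketene carbons C3 and C4, the aldehyde carbon C9 and the aldehyde oxygen O5, and at them C4-C9 and C3-O5 form, while C4-C3 and C9-O5 drop to single bonds. Signs aside, the labelled atoms bear about as much charge at the transition state as at the reactant end of the path. In every 100 steps computed alike whose labelled atoms bear about as much charge, signs aside, at the transition state, acetonitrile in the conductor-like model lowers the barrier in 51, raises it in 16 and leaves it about the same in 33: this step belongs to the 51 with the lower barrier; in SMD acetonitrile lowers this step's barrier.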